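Two bonds have to break in `COC(=O)[C:6]1=[C:9](c2ccccc2F)[O:10][C:1](=[O:8])[C:2]1=[O:3]>>COC(=O)[C:6]([C:9](c1ccccc1F)=[O:10])=[C:2]=[O:3].[C-:1]#[O+:8]`: O10-C1 and C1-C2. The step drawn here, read from left to right, is a loss of carbon monoxide from a furan-2,3-dione to an alpha-oxoketene. No new bond joins atoms that were apart in the reactant; each further drawn change is one of bond order. The reactant is a five-membered ring of four carbons and one oxygen. Within it, O10 links C9 to C1. C1 is the carbonyl carbon of a cyclic ester, with O8 as its carbonyl oxygen, and C2 is a ketone carbon bearing O3, bonded to C1 on one side and to C6 on the other. C6 and C9 share the ring's carbon-carbon double bond. C6 carries a methyl ester group, and C9 carries a phenyl ring with a fluorine at the ortho position. The product side holds two molecules. One is carbon monoxide, `[C-:1]#[O+:8]`, made of C1 and O8 alone: C1-O8 rises to a triple bond, with a formal negative charge on C1 and a formal positive charge on O8. The other is the open-chain ketene `COC(=O)[C:6](=[C:2]=[O:3])[C:9](=[O:10])c1ccccc1F`. In it, O10-C9 rises to a double bond, and C9 is a ketone carbon bearing the fluorophenyl ring. C6-C9 drops to a single bond. C2-C6 rises to a double bond, and C2, doubly bonded to O3, is the middle carbon of the ketene unit. C6 is bonded to C2, to C9 and to the ester carbon, and it bears no hydrogen. Each reaction energy is taken between the separate, relaxed molecules of the two sides; only the level of the energy changes: the geometries are those of B3LYP-D3(BJ)/def2-SVP; the comparison is of electronic energies in the gas phase. From B3LYP/def2-SVP to B3LYP-D3(BJ)/def2-SVP this step's reaction energy goes from 16.3 kcal/mol to 19.3 kcal/mol; that is a shift of +3.0 kcal/mol. For this class (350 counted steps), shifts run from +2.6 kcal/mol to +3.2 kcal/mol in eight cases of ten, with a median of +3.0 kcal/mol; this step is among those counted and lies inside that span. Given a further step of the class, add 3.0 kcal/mol to its reaction energy at B3LYP/def2-SVP to estimate the one at B3LYP-D3(BJ)/def2-SVP, with a margin of 0.4 kcal/mol, as far as that span reaches from the median; the margin tells how well the one level can stand in for the other in this class, not how accurate either is. Worked on this step, 16.3 kcal/mol plus 3.0 kcal/mol makes 19.3 kcal/mol: the value at B3LYP-D3(BJ)/def2-SVP, to the tenth. B3LYP-D3(BJ)/def2-SVP puts this step's reaction energy too high: on the same geometries ωB97M-V/def2-TZVP gives +11.3 kcal/mol.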